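Start with what sits on the reacting atoms, and read it off the reaction as drawn: `N#C[C:8]1=[C:10](C#N)[C@@:2]2(c3ccncc3)[CH:4]=[CH:7][C@@H:3]1[CH2:6][CH2:5]2>>N#C[c:8]1[c:10](C#N)[c:2](-c2ccncc2)[cH:4][cH:7][cH:3]1.[CH2:6]=[CH2:5]`. The reactant is a cage of eight ring carbons with two bridgeheads, C2 and C3. C2 carries a pyridine ring, joined through the carbon opposite the ring nitrogen, and C3 carries a hydrogen. What links the two bridgeheads? Three bridges of two carbons each. One bridge is C10 and C8, joined by a double bond, with a cyano group on each carbon; C10 stands next to C2 and C8 next to C3. Another is C4 and C7, also joined by a double bond, with a hydrogen on each carbon; C4 stands next to C2 and C7 next to C3. The remaining bridge is C5 and C6, two methylene carbons joined by a single bond; C5 stands next to C2 and C6 next to C3. Any two bridges close a six-membered ring with the bridgeheads, so the cage holds three such rings.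

What do you find on the product side? A benzene ring and a molecule of ethene. Where does the ethene come from? From the saturated bridge: C2-C5 breaks, C3-C6 breaks, and C6-C5 rises to a double bond. Count the bonds: two break, and no new bond joins atoms that stood apart. What remains? The six carbons C2, C10, C8, C3, C7 and C4 make up the benzene ring of the product. You can walk round it: the pyridine ring stands on C2, the cyano groups stand on C10 and C8, and hydrogens stand on the three neighbouring carbons C3, C7 and C4. C2 starts with four carbon neighbours and ends with three; C3 starts with three and ends with two.

So how high is the barrier to this loss of ethene? Energies are electronic, at B3LYP-D3(BJ)/def2-SVP; the barrier is counted from the minimum at the reactant end of the path; each number in a solvent rests on single points at the gas-phase geometries and is set against the gas phase; 0.5 kcal/mol or less counts as about the same. For this step the calculation finds a barrier of 28.4 kcal/mol in the gas phase. For acetonitrile, the conductor-like model lowers the barrier by 0.9 kcal/mol; SMD lowers it by 0.5 kcal/mol: the second counts as about the same as in the gas phase. For toluene, the conductor-like model lowers the barrier by 0.5 kcal/mol; SMD raises it by 0.1 kcal/mol: both count as about the same as in the gas phase. Acetonitrile and toluene leave the barrier about where the other does, 0.4 kcal/mol apart, both in the conductor-like model. By charge is meant the IAO charge. The labelled atoms are the eight ring carbons of the cage, C2, C3, C4, C5, C6, C7, C8 and C10: C2-C5 and C3-C6 break, C6-C5 rises to a double bond, C2-C10, C2-C4, C8-C3 and C3-C7 gain double-bond character, and C10-C8 and C7-C4 give up double-bond character. At the transition state the labelled atoms bear about as much charge, signs aside, as at the reactant end of the path. Of every 100 steps computed alike whose labelled atoms bear about as much charge, signs aside, at the transition state, acetonitrile in the conductor-like model lowers the barrier in 46, leaves it about the same in 36 and raises it in 18: this step is one of the 46 with the lower barrier; in SMD acetonitrile leaves this step's barrier about the same.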